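In `CC(=O)c1ccc(/[CH:7]=[CH:2]/[CH2:9][S@:6](C)=[O:8])cc1>>CC(=O)c1ccc([C@@H:7]([CH:2]=[CH2:9])[O:8][S:6]C)cc1`, the alkene carbon C7 carries a benzene ring with an acetyl group para to it, and the alkene carbon C2 carries the methylene carbon C9. C9 is bonded to the sulfur S6, which also holds a methyl group and the oxygen O8. Reading across the arrow, C7-O8 forms and C9-S6 breaks. C2-C9 rises to a double bond, and C7-C2 and S6-O8 drop to single bonds. At the transition state the reacting atoms form a ring of five atoms. The step drawn here, read from left to right, is a [2,3]-sigmatropic rearrangement of an allylic sulfoxide or selenoxide (the Mislow-Evans type).

The forecaster reasoned that C7 would lose its conjugation with the ring in the product and that the new vinyl group would stand isolated. The forecaster argued that the new benzylic carbon-oxygen bond would work against this cost. The forecaster judged that the sulfoxide side should still be the lower one and that the lost conjugation should deepen that preference. The forecaster concluded that the step would be clearly uphill. The forecaster pictured a well preorganized cyclic array with synchronized bond making and bond breaking. The barrier should still carry a cost for partial loss of conjugation at C7 and, the forecaster mistakenly thought, for pyramidalizing sulfur while the C9-S6 bond stretches, though a sulfoxide sulfur is already pyramidal. The forecaster concluded that the conjugation penalty would raise the barrier somewhat.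

In what comes next, unless something else is named, an energy here is an electronic energy at ωB97M-V/def2-TZVP on geometries from B3LYP-D3(BJ)/def2-SVP in the gas phase and a barrier is counted from the reactant at its lowest located minimum. The calculation gives the step a 26.6 kcal/mol barrier above the reactant at its lowest located minimum, in electronic energy at ωB97M-V/def2-TZVP//B3LYP-D3(BJ)/def2-SVP in the gas phase. On the height of the saddle point, the blind forecast of 23.0 kcal/mol for the barrier in electronic energy above the reactant at its lowest located minimum at ωB97M-V/def2-TZVP//B3LYP-D3(BJ)/def2-SVP in the gas phase was 3.6 kcal/mol too low.

The next term is zero-point energy, and with it the step has a 25.4 kcal/mol barrier above the reactant at its lowest located minimum, in electronic energy with zero-point energy at ωB97M-V/def2-TZVP//B3LYP-D3(BJ)/def2-SVP in the gas phase. At B3LYP-D3(BJ)/def2-SVP in the gas phase, electronic energy with zero-point energy in place of electronic energy lowers the barrier, counted from the reactant at its lowest located minimum, by 1.2 kcal/mol. The enthalpy of activation is the heat content of the transition state minus that of the reactant, with zero-point and thermal energy included at constant pressure. This quantity appears here as a 25.2 kcal/mol barrier above the reactant at its lowest located minimum, in enthalpy at ωB97M-V/def2-TZVP//B3LYP-D3(BJ)/def2-SVP in the gas phase. At B3LYP-D3(BJ)/def2-SVP in the gas phase, enthalpy in place of electronic energy lowers the barrier, counted from the reactant at its lowest located minimum, by 1.4 kcal/mol.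

Free energy comes next, with a 26.0 kcal/mol barrier above the reactant at its lowest located minimum, in free energy (harmonic, 1 atm) at ωB97M-V/def2-TZVP//B3LYP-D3(BJ)/def2-SVP in the gas phase. At B3LYP-D3(BJ)/def2-SVP in the gas phase, free energy (harmonic, 1 atm) in place of electronic energy moves the barrier, counted from the reactant at its lowest located minimum, by 0.6 kcal/mol: the two values count as about the same. The treatment of the low modes leads to a 25.7 kcal/mol barrier above the reactant at its lowest located minimum, in free energy (low modes after Grimme, 1 atm) at ωB97M-V/def2-TZVP//B3LYP-D3(BJ)/def2-SVP in the gas phase. At B3LYP-D3(BJ)/def2-SVP in the gas phase, free energy (low modes after Grimme, 1 atm) in place of electronic energy moves the barrier, counted from the reactant at its lowest located minimum, by 0.9 kcal/mol: the two values count as about the same. The other standard state gives a 26.0 kcal/mol barrier above the reactant at its lowest located minimum, in free energy (harmonic, 1 M) at ωB97M-V/def2-TZVP//B3LYP-D3(BJ)/def2-SVP in the gas phase and a 25.7 kcal/mol barrier above the reactant at its lowest located minimum, in free energy (low modes after Grimme, 1 M) at ωB97M-V/def2-TZVP//B3LYP-D3(BJ)/def2-SVP in the gas phase.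

The minimum at the reactant end of the path is a starting point of its own, and the count from there yields a 25.6 kcal/mol barrier above the minimum at the reactant end of the path, in electronic energy at ωB97M-V/def2-TZVP//B3LYP-D3(BJ)/def2-SVP in the gas phase.

The path closes with a reaction energy that comes to 2.6 kcal/mol between the minima at the two ends of the path, in electronic energy at ωB97M-V/def2-TZVP//B3LYP-D3(BJ)/def2-SVP in the gas phase. The same path also has a reaction energy that comes to -6.1 kcal/mol between the minima at the two ends of the path, in electronic energy at B3LYP-D3(BJ)/def2-SVP in the gas phase. The third value is a reaction energy that comes to 3.5 kcal/mol between the reactant and the product, each at its lowest located minimum, in electronic energy at ωB97M-V/def2-TZVP//B3LYP-D3(BJ)/def2-SVP in the gas phase. The blind forecast of 9.0 kcal/mol for the reaction energy in electronic energy between the reactant and the product, each at its lowest located minimum at ωB97M-V/def2-TZVP//B3LYP-D3(BJ)/def2-SVP in the gas phase was 5.5 kcal/mol too high.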